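In the ketene `C[C:8](=[O:9])[C:10](C(F)(F)F)=[C:3]=[O:5]`, C3 carries O5, C10 carries a trifluoromethyl group, and C8 carries a methyl group and O9. Its partner is a carbonyl compound, `C=O` in the hydrogen member and `CC=O` in the methyl member. The reaction as drawn for the hydrogen member is `C[C:8](=[O:9])[C:10](C(F)(F)F)=[C:3]=[O:5].[CH2:7]=[O:6]>>C[C:8]1=[C:10](C(F)(F)F)[C:3](=[O:5])[O:6][CH2:7][O:9]1`. Two bonds form, O9-C7 and C3-O6. C8-C10 rises to a double bond, while O9-C8, C10-C3 and C7-O6 each drop to a single bond. The product `C[C:8]1=[C:10](C(F)(F)F)[C:3](=[O:5])[O:6][CH2:7][O:9]1` holds a six-membered ring. The two members differ in one group only, the one on C7: a hydrogen atom or a methyl group. That group stands directly on a reacting atom, the carbon that receives the new bond to O9, and one bond away from O6.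

The forecaster reasoned that the methyl group would donate electron density to the carbonyl. That donation should make O6 somewhat more nucleophilic, but it should also leave C7 less electrophilic toward O9. It would also raise the energy of the empty orbital of the carbonyl, which would have to accept electrons from the ketene. The forecaster judged that the losses at C7 would outweigh the gain at O6. The forecaster expected the hydrogen member to have the lower barrier, and it guessed the size of the gap.

What follows is electronic energy at ωB97M-V/def2-TZVP on geometries from B3LYP-D3(BJ)/def2-SVP in the gas phase wherever nothing else is named, with each barrier counted from the separated molecules. The blind forecast that the hydrogen member would have the lower barrier does not hold: the barrier in electronic energy above the separated molecules at ωB97M-V/def2-TZVP//B3LYP-D3(BJ)/def2-SVP in the gas phase for the methyl member, 3.8 kcal/mol, is lower than that for the hydrogen member, 4.9 kcal/mol. As for the size of the gap, the blind forecast of 2.0 kcal/mol for the gap by which the hydrogen member would lie below the other, both barriers taken in electronic energy above the separated molecules at ωB97M-V/def2-TZVP//B3LYP-D3(BJ)/def2-SVP in the gas phase, came out 3.1 kcal/mol too large. Read from one member to the other, the barrier in electronic energy above the separated molecules at ωB97M-V/def2-TZVP//B3LYP-D3(BJ)/def2-SVP in the gas phase of the methyl member lies 1.1 kcal/mol below that of the hydrogen member.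

Now the transition states of the two members, bond by bond. The bond orders are of Wiberg's kind, in the IAO basis and the charges are IAO charges, at B3LYP-D3(BJ)/def2-SVP. The methyl group stands on C7, and the bond to ask about next is O9-C7. The share of its change in bond order that O9-C7 has made at the transition state of the hydrogen member, 18%, is larger than that at the transition state of the methyl member, 12%. The two ends of that bond carry charges as well. At the carbon end, the charge on C7 at the transition state of the methyl member, 0.31 e, is more positive than that at the transition state of the hydrogen member, 0.17 e. At the oxygen end, the charge on O9 at the transition state of the methyl member, -0.44 e, is more negative than that at the transition state of the hydrogen member, -0.41 e. For the remaining forming bond and the atoms at its ends, the two members are about the same in the share of its change in bond order that C3-O6 has made, the charge on C3 and the charge on O6, all at the transition state. Inside the hydrogen member the two forming bonds can be set against each other: C3-O6 and O9-C7 are about equally far along at the transition state of the hydrogen member. As to the position on the path, the transition state is early in both members.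

At the end of the step, the reaction energy in electronic energy between the separate, relaxed molecules of the two sides at ωB97M-V/def2-TZVP//B3LYP-D3(BJ)/def2-SVP in the gas phase for the hydrogen member, -34.6 kcal/mol, is lower than that for the methyl member, -32.7 kcal/mol. One further pair of barriers belongs to the method that supplied the geometries. The hydrogen member has a 0.1 kcal/mol barrier in electronic energy above the separated molecules at B3LYP-D3(BJ)/def2-SVP in the gas phase for the hydrogen member. The methyl member has a -0.9 kcal/mol barrier in electronic energy above the separated molecules at B3LYP-D3(BJ)/def2-SVP in the gas phase for the methyl member.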